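Start with the drawing, an aryl pyridine aldehyde beside an iridium hydride complex: `Cc1ccccc1-c1ncccc1[CH:7]=[O:1].[IrH+:6]1<-2<-3<-4<-5(<-[NH:3](C)CC[O:5]1)<-[c]1(C)[c]5(C)[c-]2([c]4(C)[c]13C)C>>Cc1ccccc1-c1ncccc1[CH2:7][OH:1].[Ir+:6]<-1<-2<-3<-45([N:3](C)CC[O:5]5)<-[c]5([c-]4(C)[c]1(C)[c]3(C)[c]52C)C`. From the methyl end, that methyl sits on a benzene ring, the benzene ring is bonded to a pyridine ring at the carbon beside its nitrogen, the next pyridine carbon carries C7, and C7 is double-bonded to O1. Jump to the second molecule: N3 carries a methyl, H3 and a carbon chain ending at O5, and both N3 and O5 are bonded to Ir6, which also holds H6. At the start Ir6 holds pentamethylcyclopentadienyl and an amino alkoxide. Energies and structures rest on OrbMol v2 (a neural network potential). The whole is neutral, as the charges drawn on the metal and on its ring cancel. The change drawn is a transfer of two hydrogens, one from iridium and one from nitrogen, to a carbonyl group. As drawn, C7-H6 and O1-H3 form, and Ir6-H6 and N3-H3 break. The two drawn molecules make up a single complex at the start and at the end.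

The forecaster was given the drawing, the kind of step, the method and a note on the starting form, but no number. The forecaster reasoned that the electron-rich ring ligand and the alkoxide O5 made H6 strongly hydridic, while coordination acidified H3 and let it hold on to O1 at the start. The pyridine ring was taken to sharpen the electrophilic C7, with the tolyl group and the methyl on N3 adding only minor crowding. It pictured an outer-sphere transfer, concerted but asynchronous, with the hydride leading and the proton following as O1 gained charge. A pre-organised complex needed little reorganisation, so it committed to a low barrier. It judged that reducing the carbonyl paid well, but that forming the unsaturated amido alkoxide took part of that back, and that donation from N3 plus a hydrogen bond from the new alcohol repaid some, which pointed to a mildly downhill step. It placed the saddle point early to central for the hydride, with C7-H6 still long and Ir6-H6 stretched only a little.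

OrbMol v2 imitates ωB97M-V/def2-TZVPD; a small network trained at this level on similar steps corrected the electronic energies. The electronic energies contain no zero-point energy, and a hydrogen moves in this step. Barriers count from the starting form, as gas-phase electronic energy. The path runs through a saddle point 14.6 kcal/mol above the start. Only one starting conformer and arrangement of the partners was followed. The guess for the barrier, 7.0 kcal/mol, ended up 7.6 kcal/mol too low. Counted from the start, the final form is 3.7 kcal/mol lower, which leaves a return barrier of 18.3 kcal/mol. For end minus start the guess was -4.0 kcal/mol, 0.3 kcal/mol too low.

Now the geometry, hydrogens first. The hydride still bridges metal and carbon at the saddle point, nearer to carbon, while the proton is on the move. At the start Ir6-H6 is 1.60 Å, at the saddle point 1.92 Å, and the forecast of 1.72 Å for Ir6-H6 at the saddle point turned out 0.20 Å too short. C7-H6 runs from 1.26 Å at the transition state to 1.09 Å at the end, and on C7-H6 in the transition state the forecaster named 1.60 Å, which is 0.34 Å too long. N3-H3 is 1.02 Å at the start and 1.08 Å at the saddle, and O1-H3 is 0.98 Å at the end. No length is given for O1-H3 at the saddle point, where the method is less certain. The angle Ir6-H6-C7 is 146° at the saddle point, and the angle N3-H3-O1 measures 163° in the transition structure. Then the heavy atoms. At the start O1-C7 is 1.21 Å, at the transition state 1.31 Å, at the end 1.41 Å. Ir6-N3 runs from 2.16 Å through 2.13 Å at the saddle point to 1.97 Å, and Ir6-O5 is 2.06 Å at the start, 2.01 Å at the transition state and 1.97 Å at the end. The aromatic ring on C7 points away from the ring ligand of Ir6, and the opposite arrangement was not computed.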